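What the forecaster could see was limited to the drawn structures, the list of bonds that change, and the conditions of the calculation; energies, distances and bond orders were all hidden from it. The reaction is `C[CH2:6][NH:9][NH2:7].[O:8]=[NH:2]>>C[CH2:6][NH:7][NH:9][NH:2][OH:8]`, and partner A is `C[CH2:6][NH:9][NH2:7]`, which bears H7, C6, N7 and N9, and partner B is `[NH:2]=[O:8]`, which bears N2 and O8. Read off the drawing, the ethyl carbon C6 begins on N9 and ends on N7, N9 becomes attached to N2, and H7 leaves N7 for O8. The reacting atoms form a ring of six at the transition state.

The forecaster reasoned that the core of the step would be an attack of the lone pair on N9 at N2. It thought that the passage of H7 from N7 to O8 should be easy in itself, since both ends are heteroatoms. The costly part, in the forecaster's view, would be the shift of the ethyl group from N9 to N7, because the migrating carbon was expected to pass through a poorly bonded state between the two nitrogens. The forecaster argued that N2-N9 would have to be fairly well made before N9 could release the ethyl group, so the transition state should lie toward the product side. On the same reasoning it expected N2-N9 to be already short there, and it expected H7 to lie closer to O8 than to N7. For the barrier the forecaster expected a value above that of an ordinary nucleophilic addition, in the range it associated with an alkyl shift.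

Turning to the optimised saddle point, the geometry comes before any energy. The new nitrogen-nitrogen contact appears as N2-N9 at 1.50 Å at the transition state, against N2-N9 at 1.39 Å at the product end of the path. The blind forecast of 1.85 Å for N2-N9 at the transition state is 0.35 Å longer than the calculated value. The hydrogen is found with O8-H7 at 1.03 Å and N7-H7 at 1.64 Å. For the oxygen end of that transfer, the forecast of 1.25 Å for O8-H7 is 0.22 Å longer than the calculated value. The migrating carbon has C6-N9 at 1.95 Å and C6-N7 at 2.13 Å.

How far each bond has come is a matter of bond orders, and the charges are IAO charges and the bond orders are of Wiberg's kind, in the IAO basis, at B3LYP-D3(BJ)/def2-SVP. In these terms N2-N9 has covered 80% of the way to its product bond order at the transition state, and O8-H7 has covered 80% of the way to its product bond order. On the side of the ethyl group, C6-N9 has covered 58% of the way to its product bond order, while C6-N7 has covered 35% of the way to its product bond order. On average the several forming and breaking bonds stand at 67% of their change in bond order. As to the position of the saddle point on the path, the blind forecast that the transition state would be late holds: this is a late transition state.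

The energies remain, and a convention is needed for them: unless something else is named, an energy here is an electronic energy at ωB97M-V/def2-TZVP on geometries from B3LYP-D3(BJ)/def2-SVP in the gas phase, and a barrier is counted from the complex of the two partners. The step ends with a -18.1 kcal/mol reaction energy in electronic energy between the minima at the two ends of the path at ωB97M-V/def2-TZVP//B3LYP-D3(BJ)/def2-SVP in the gas phase. The calculation finds a 77.0 kcal/mol barrier in electronic energy above the complex of the two partners at ωB97M-V/def2-TZVP//B3LYP-D3(BJ)/def2-SVP in the gas phase. The blind forecast of 55.0 kcal/mol for the barrier in electronic energy above the complex of the two partners at ωB97M-V/def2-TZVP//B3LYP-D3(BJ)/def2-SVP in the gas phase lies 22.0 kcal/mol under the calculated value.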